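`C[C:9]1=[C:2](C2CCCC2)[CH2:3][C:8](=[O:4])[CH2:6]1`

The bonds that have to break are C3-C8 and C6-C8, in this reaction: `C[C:9]1=[C:2](C2CCCC2)[CH2:3][C:8](=[O:4])[CH2:6]1>>C[C:9]([C:2](C1CCCC1)=[CH2:3])=[CH2:6].[C-:8]#[O+:4]`. As drawn, from left to right, this step is a cheletropic loss of carbon monoxide from a cyclic ketone to a diene. The left side is a single molecule, a ketone built on a five-membered ring, and that ring holds one carbon-carbon double bond. In the ketone, the carbonyl carbon C8 carries O4 and is bonded to two methylene carbons, C3 and C6. The ring double bond joins C2 and C9. C2 bears a cyclopentyl group and C9 bears a methyl group. The right side has two molecules: an open-chain diene and carbon monoxide. C8 and O4 make up the carbon monoxide, and C8-O4, drawn double in the ketone, is drawn triple there, with a formal negative charge on C8 and a formal positive charge on O4. No pair of atoms that stand apart in the ketone is bonded on the right side. In the diene, C3-C2 rises to a double bond and C9-C6 rises to a double bond, while C2-C9 drops to a single bond. C3 and C6 are the methylene ends of the diene, and C2 and C9 are its inner carbons. One set of geometries, optimised at B3LYP-D3(BJ)/def2-SVP, serves both levels; the comparison is of electronic energies in the gas phase; by reaction energy is meant the difference between the separate, relaxed molecules of the two sides. This step's reaction energy reads 30.4 kcal/mol at B3LYP/def2-SVP and 32.9 kcal/mol at B3LYP-D3(BJ)/def2-SVP: the reaction energy shifts by +2.5 kcal/mol. Within the class, over 454 counted steps, shifts run from +2.7 kcal/mol to +4.2 kcal/mol in eight cases of ten, with a median of +3.7 kcal/mol; this step is among those counted and lies under that span. For a further step in this class, the estimate of the reaction energy at B3LYP-D3(BJ)/def2-SVP is the value at B3LYP/def2-SVP plus 3.7 kcal/mol; the margin is 1.0 kcal/mol (how far the span above reaches from its median); that margin is on the change of level alone. Applied to this step, the rule turns 30.4 kcal/mol into 34.1 kcal/mol (plus 3.7 kcal/mol), where B3LYP-D3(BJ)/def2-SVP gives 32.9 kcal/mol, a gap of 1.2 kcal/mol, outside the margin. This step's reaction energy is better taken from ωB97M-V/def2-TZVP, which on the same geometries gives +27.4 kcal/mol.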